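Question: in the step `[H]/[N:4]=[C:3]([C:1]#N)/[C:8](C)=[N:9]/N>>C[C:8]([N:9](N)[C:1]#N)=[C:3]=[NH:4]`, which bonds have to be made and broken, and what barrier does the calculation give for it?

Answer: the bond N9-C1 has to be made and the bond C3-C1 has to be broken. Its class: steps of two public data sets, computed anew, in which bonds between the same elements form, break and change their order in the same pattern.

The reactant is an open chain with no ring. Its backbone runs from N4 through C3 and C8 to N9, with a double bond between N4 and C3, a single bond between C3 and C8, and a double bond between C8 and N9. The N4 end is an imine that carries one hydrogen on its nitrogen, and the N9 end is a hydrazone, with an amino group on N9. C3 bears the cyano group, attached through its carbon C1, and C8 bears a methyl group. C3 and N9 are both bonded to C8, and the cyano group has to change its seat between these two atoms.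

N9-C1 is the new bond, and C3-C1 is lost. C8-C3 rises to a double bond. C8-N9 drops to a single bond. C3-N4 is drawn as a double bond on both sides. The carbon-nitrogen triple bond of the cyano group is also drawn the same on both sides. At the saddle point the reacting atoms C1, C3, C8 and N9 form a ring of four atoms, and C3-N4 lies outside that ring.

The product is an isomer of the reactant and holds a cumulated chain from C8 through C3 to N4, a ketenimine. C3 now bears C8 and N4 and no further atom. N9 now bears C8, the amino group and the cyano group, each through a single bond.

Electronic energies in the gas phase, barriers from the minimum at the reactant end of the path; both levels on geometries from B3LYP-D3(BJ)/def2-SVP. At M06-2X/def2-TZVP this step's barrier is 76.0 kcal/mol, at ωB97M-V/def2-TZVP 75.6 kcal/mol: a move by -0.4 kcal/mol. In its class, 282 steps computed alike, the same change comes to -0.1 kcal/mol in the median and to between -0.8 kcal/mol and +1.0 kcal/mol in eight of ten: this step lies inside that span. Between M06-2X/def2-TZVP and ωB97M-V/def2-TZVP the class's median move is small, -0.1 kcal/mol: on a next step of this class computed alike it is the allowance that counts: 1.1 kcal/mol around the barrier at M06-2X/def2-TZVP with the median added, as in eight of ten or more of these steps. On this step itself 76.0 kcal/mol with the median added gives 75.9 kcal/mol, 0.3 kcal/mol from the 75.6 kcal/mol at ωB97M-V/def2-TZVP: within that allowance; taken as it is, the barrier at M06-2X/def2-TZVP misses that at ωB97M-V/def2-TZVP by 0.4 kcal/mol; this step is one of the 282 steps counted.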